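The (methoxycarbonyl)methyl member is drawn as `COC(=O)C[C:2]#[N+:9][S-:8].N#CC[CH:7]=[CH2:4]>>COC(=O)C[C:2]1=[N:9][S:8][C@@H:7](CC#N)[CH2:4]1`, and the 2-fluorophenyl member as `Fc1ccccc1[C:2]#[N+:9][S-:8].N#CC[CH:7]=[CH2:4]>>N#CC[C@@H:7]1[S:8][N:9]=[C:2](c2ccccc2F)[CH2:4]1`.

Read from left to right, both reactions drawn here are of one class: each is a 1,3-dipolar cycloaddition of a nitrile sulfide to an alkene.

In both reactions the alkene is the same molecule: its inner carbon, C7, carries a cyanomethyl group, and its outer carbon, C4, is a bare methylene end. The nitrile sulfide has the same working core in both as well: a chain of C2, N9 and S8, drawn with a triple bond from C2 to N9, a positive charge on N9 and a negative charge on S8. Two bonds form, the same two in each reaction: C2-C4 and S8-C7. Two drawn bonds stay in place but change: C2-N9 goes from triple to double, and C4-C7 drops to a single bond. Each product is a five-membered ring of C2, N9, S8, C7 and C4, with sulfur joined to nitrogen and the cyanomethyl group on C7, now a stereocentre.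

The one thing changed is the group on C2, an atom that gains a bond. In the (methoxycarbonyl)methyl member, a methylene joined to C2 carries a methyl ester, which puts the ester's carbonyl carbon one atom away from C2. In the 2-fluorophenyl member, a benzene ring is joined directly to C2, and fluorine stands on the ring carbon next to that join. Neither group has an atom that gains or loses a bond. Each group comes through unchanged, still on C2 in the product.

A barrier means, for both members, the height above the separated molecules; all barriers here are electronic energies in the gas phase; at 1.0 kcal/mol or less a gap counts as too close to call; both levels are asked on one set of geometries, optimised at B3LYP-D3(BJ)/def2-SVP.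

The (methoxycarbonyl)methyl member's barrier stands at 5.8 kcal/mol and the 2-fluorophenyl member's at 10.6 kcal/mol at M06-2X/def2-TZVP: the two lie 4.8 kcal/mol apart, and the (methoxycarbonyl)methyl member has the lower barrier.

For the (methoxycarbonyl)methyl member the barrier at ωB97M-V/def2-TZVP is 4.5 kcal/mol, for the 2-fluorophenyl member it is 9.1 kcal/mol: the (methoxycarbonyl)methyl member has the lower one, by 4.6 kcal/mol.

Set against M06-2X/def2-TZVP, ωB97M-V/def2-TZVP moves the (methoxycarbonyl)methyl member's barrier by -1.3 kcal/mol and the 2-fluorophenyl member's by -1.5 kcal/mol; with its sign, as the 2-fluorophenyl member's barrier less the (methoxycarbonyl)methyl member's, the gap reads +4.8 kcal/mol and then +4.6 kcal/mol: a move of 0.2 kcal/mol.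

Across 1,039 counted pairs of 586 reactions in this class, the median size of a barrier's move is 1.3 kcal/mol, that of a gap's move 0.3 kcal/mol; 0.5 kcal/mol or less holds for eight of ten gaps; 696 of the pairs have a gap that is called at M06-2X/def2-TZVP: at ωB97M-V/def2-TZVP the order is kept in 641 of these, turned round in none and too close to call in 55; this pair is among those counted.

Turning to a further pair of the class, the gap at M06-2X/def2-TZVP stands for the gap at ωB97M-V/def2-TZVP, give or take 0.5 kcal/mol in eight cases of ten; a single barrier is another matter: its median move, 1.3 kcal/mol, is at least twice the gap's, 0.3 kcal/mol; the 0.5 kcal/mol comes from the spread of the gaps' moves and holds nothing of the error of either level.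

For this pair the gap's move is 0.2 kcal/mol: within the 0.5 kcal/mol of eight in ten; the pair's order holds: the (methoxycarbonyl)methyl member has the lower barrier at M06-2X/def2-TZVP and at ωB97M-V/def2-TZVP.

How often such an estimate holds was counted on some computed cases of the class; for further cases it may hold less often.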